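How high is the barrier for this step, `C1N(CCN(CCn2c(c([c:2](c(C)n2)[CH:4]=[CH2:7])N)=O)C1)c1ccc(OC)cc1.C[CH:3]C>>N1(CCn2nc(C)[c:2]([CH:4][CH2:7][CH:3](C)C)c(N)c2=O)CCN(CC1)c1ccc(OC)cc1`, and how far apart are the two reacting carbons at the transition state?

A forecaster who sees only these structures would think first of a carbon-centred radical attacking the terminal carbon of a vinyl group on a heteroaromatic ring. As drawn, the step is an addition of a carbon radical to the unsubstituted end of a vinyl arene. Let us read the drawing patiently. In the isopropyl radical the radical centre is C3. In the substrate the vinyl group stands on the ring carbon C2, with C4 as its inner carbon and C7 as its methylene end. One new bond forms, C7-C3, and C7-C4 turns into a single bond. The product carries its radical centre on C4, next to C2.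

Now follow the forecaster's reasoning. The forecaster reasoned that a sigma bond would form at the cost of a pi bond. It expected an exothermic step, and it concluded that the transition state should come early with a long forming bond. The forecaster judged the isopropyl radical nucleophilic and the ring electron poor. That pairing should give some polar stabilisation of the transition state. The forecaster expected the amino group to offset part of this effect by donating electrons into the ring. It thought that spreading the new radical at C4 into the ring would ease the barrier compared with a simple alkene. The forecaster expected the vinyl group to be twisted somewhat out of the ring plane, and it reasoned that this would reduce the conjugation available. The attraction between the two partners should add to the height of the barrier, the forecaster assumed.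

With that reasoning in hand, we can open the calculation. OrbMol v2 (a neural network potential) yielded the energies and coordinates. For everything below, gas-phase electronic energy is meant, measured from the complex of both partners. The climb comes out as a 9.0 kcal/mol barrier. The blind guess of 7.0 kcal/mol for the barrier was 2.0 kcal/mol too low. Beside it stands a -29.2 kcal/mol reaction energy between the two end minima. The barrier starts from a single arrangement and conformer of the partners, and a lower one is not ruled out.

Next, look at the bonds around the vinyl group. The substrate has C7-C4 at 1.33 Å at the reactant end of the path beside C4-C2 at 1.47 Å at the path's start. The addition product has C7-C3 measuring 1.54 Å at the path's end, along with C7-C4 measuring 1.50 Å at the end of the path and a C4-C2 distance of 1.39 Å at the product end. Between those two pictures come a C7-C4 distance of 1.36 Å in the transition structure and a C4-C2 distance of 1.46 Å at the saddle.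

That leaves the second part of your question, the gap between the two reacting carbons. The saddle point has C7-C3 of length 2.32 Å in the transition state. The forecast of 2.31 Å for C7-C3 turned out 0.01 Å too short. The potential was trained to match ωB97M-V/def2-TZVPD.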